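`C/[N+:6]([O-:1])=[CH:3]/c1cccc(C#N)c1.N#C[C:7]#[C:9]C#N>>C[N:6]1[O:1][C:9](C#N)=[C:7](C#N)[C@@H:3]1c1cccc(C#N)c1`

`C/[N+:6]([O-:1])=[CH:3]/c1ccc(F)cc1.N#C[C:7]#[C:9]C#N>>C[N:6]1[O:1][C:9](C#N)=[C:7](C#N)[C@@H:3]1c1ccc(F)cc1`

Read from left to right, both reactions drawn here are of one class: each is a 1,3-dipolar cycloaddition of a nitrone to an alkyne.

In the 3-cyanophenyl member and the 4-fluorophenyl member alike, the alkyne is one and the same molecule: a carbon-carbon triple bond, C7-C9, with one cyano group on each of its two carbons. The nitrone is also built alike in both. Its nitrogen N6 carries a methyl group and a positive formal charge, its oxygen O1 carries a negative formal charge, and N6 is double-bonded to C3, which bears one hydrogen and an aryl ring. In both reactions two bonds form: C3-C7 joins the nitrone carbon to one alkyne carbon, and O1-C9 joins the nitrone oxygen to the other. C3-N6 drops to a single bond. C7-C9, a triple bond in the alkyne, stands as a double bond in the product. No pair of atoms bonded in the reactants comes apart.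

The one group that is changed is the aryl ring on C3, an atom at which a new bond forms. In the 3-cyanophenyl member this ring has a cyano group meta to the ring carbon attached to C3; in the 4-fluorophenyl member it has a fluorine para to that carbon. Each product is an uncharged five-membered ring running N6, O1, C9, C7, C3, with the methyl group on N6, a cyano group on each of C9 and C7, and the aryl ring on C3, a stereocentre as drawn.

A barrier means, for both members, the height above the separated molecules; at 1.0 kcal/mol or less a gap counts as too close to call; the geometries come from B3LYP-D3(BJ)/def2-SVP for both kinds of energy, the harmonic frequencies from the same level; the level and the medium stay the same throughout: B3LYP-D3(BJ)/def2-SVP, in the gas phase; the free energies are for 298.15 K, each molecule taken as an ideal gas at 1 atm; from two separated molecules a barrier in free energy also counts the free motion that is lost when the two move as one at the saddle point, which the electronic energy leaves out.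

In electronic energy the barrier is 5.1 kcal/mol for the 3-cyanophenyl member and 3.4 kcal/mol for the 4-fluorophenyl member: the two lie 1.7 kcal/mol apart, and the 4-fluorophenyl member has the lower barrier.

In free energy the calculation gives 16.7 kcal/mol for the 3-cyanophenyl member and 14.9 kcal/mol for the 4-fluorophenyl member: the two lie 1.8 kcal/mol apart, and the 4-fluorophenyl member has the lower barrier.

The barriers move by +11.6 kcal/mol for the 3-cyanophenyl member and by +11.5 kcal/mol for the 4-fluorophenyl member between electronic energy and free energy; the gap between the two, counted as the 4-fluorophenyl member's barrier less the 3-cyanophenyl member's, changes from -1.7 kcal/mol to -1.8 kcal/mol, by 0.1 kcal/mol.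

Among 332 counted pairs that 337 reactions of the class form, by size, the median move is 13.5 kcal/mol for a barrier and 0.4 kcal/mol for a gap, and eight gaps of ten move by 0.9 kcal/mol or less; where the gap is called in electronic energy, in 222 pairs, the order holds in free energy in 196, turns in none and is too close to call in 26; the count takes in this pair too.

Turning to a further pair of the class, take the gap in electronic energy as the estimate of the gap in free energy, usually to within 0.9 kcal/mol; a single barrier is another matter: its median move, 13.5 kcal/mol, is at least twice the gap's, 0.4 kcal/mol; these numbers leave aside how near the harmonic treatment comes to the truth.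

This pair's own move of the gap, 0.1 kcal/mol, lies within the 0.9 kcal/mol that covers eight cases of ten; the order of the two holds, with the 4-fluorophenyl member the lower in electronic energy as in free energy.

How often such an estimate holds was counted on some computed cases of the class; for further cases it may hold less often.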